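Two bonds are at stake in `C[SiH:9](C)[C:1](C1OCCO1)=[O:6]>>C[SiH:9](C)[O:6][C:1]C1OCCO1`: Si9-O6 and Si9-C1. As drawn, from left to right, this step is a 1,2-shift of silicon from carbon to oxygen in an acylsilane. The reactant is built around the carbonyl carbon C1, which is double-bonded to O6 and single-bonded to Si9 and to a ring carbon. Si9 carries two methyl groups and one hydrogen atom, and its fourth bond is the one to C1. The ring carbon bonded to C1 carries one hydrogen atom and stands between two oxygen atoms. This dioxolane ring has five members, the other two being methylene carbons. On the product side Si9-O6 is new and Si9-C1 is gone. O6 is now bonded to two atoms, Si9 and C1, and C1-O6 drops to a single bond. The product is a siloxycarbene: C1 has two neighbours, O6 and the ring carbon, and carries no hydrogen atom. Neither molecule carries a formal charge, and both are made up of the same atoms. The group on O6 is the dimethylsilyl group, with its hydrogen atom on Si9. By reaction energy is meant the difference between the reactant and the product, each at its lowest located minimum; electronic energies in the gas phase are used throughout; both levels are run on one set of geometries, from B3LYP-D3(BJ)/def2-SVP. For this step the calculation gives a reaction energy of 26.0 kcal/mol at M06-2X/def2-TZVP and of 26.7 kcal/mol at ωB97M-V/def2-TZVP; that is a shift of +0.7 kcal/mol. For this class (105 counted steps), the median shift is +0.6 kcal/mol and eight of ten fall between +0.3 kcal/mol and +0.8 kcal/mol; this step is among those counted and lies inside that span. With a further step of this class in hand, add 0.6 kcal/mol to the value at M06-2X/def2-TZVP, and the result estimates its reaction energy at ωB97M-V/def2-TZVP, usually to within 0.3 kcal/mol, that span's farthest reach from its median; the margin tells how well the one level can stand in for the other in this class, not how accurate either is. Applied to this step, the rule turns 26.0 kcal/mol into 26.6 kcal/mol (plus 0.6 kcal/mol), against 26.7 kcal/mol at ωB97M-V/def2-TZVP; the difference, 0.1 kcal/mol, is inside the margin.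

How often such an estimate holds was counted on some computed cases of the class; for further cases it may hold less often.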